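In `C=C/[CH:4]=[N+:8](/C)[O-:5]`, C4 carries a vinyl group and a hydrogen and is double-bonded to N8; N8 bears a methyl group and the negatively charged oxygen O5, and has a formal positive charge. In `CCO[C:6](C)=[CH2:1]`, C6 carries a methyl group and an ethoxy group, while C1 is a bare methylene end. Written as a whole, the step is `C=C/[CH:4]=[N+:8](/C)[O-:5].CCO[C:6](C)=[CH2:1]>>C=C[C@H:4]1[N:8](C)[O:5][C@:6](C)(OCC)[CH2:1]1`. As drawn, from left to right, this step is a 1,3-dipolar cycloaddition of a nitrone to an alkene. Two bonds form, C4-C1 and O5-C6. C4-N8 drops to a single bond, and C1-C6 drops to a single bond. The drawn product therefore contains a ring of five atoms: C4, C1, C6, O5 and N8. The vinyl group stays on C4, and the methyl and ethoxy groups stay on C6.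

At the saddle point the reacting atoms form a ring of five atoms, and its shape is exo. Endo and exo go by the alkene's methyl group here, and not by its ether group. The saddle point and the minima on both sides were optimised at B3LYP-D3(BJ)/def2-SVP, and each further level is a single point on those geometries. How high is the barrier, how much energy separates the two sides, and how far do these numbers differ from one level to the next?

The setting, unless another is named: electronic energy, B3LYP-D3(BJ)/def2-SVP, the gas phase, with a barrier measured from the separated molecules. The calculation gives a barrier of 11.2 kcal/mol at B3LYP-D3(BJ)/def2-SVP in the gas phase, in electronic energy, above the separated molecules. For the step as a whole, the computed value is a reaction energy of -26.7 kcal/mol at B3LYP-D3(BJ)/def2-SVP in the gas phase, in electronic energy, between the separate, relaxed molecules of the two sides.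

The next level changes the functional and keeps the basis set. On those geometries the calculation yields a barrier of 13.0 kcal/mol at ωB97X-D/def2-SVP//B3LYP-D3(BJ)/def2-SVP in the gas phase, in electronic energy, above the separated molecules. The two sides of the step are separated by a reaction energy of -34.8 kcal/mol at ωB97X-D/def2-SVP//B3LYP-D3(BJ)/def2-SVP in the gas phase, in electronic energy, between the separate, relaxed molecules of the two sides. Set beside the geometry's own level, from B3LYP-D3(BJ)/def2-SVP to ωB97X-D/def2-SVP//B3LYP-D3(BJ)/def2-SVP the barrier, counted from the separated molecules, rises by 1.8 kcal/mol; both barriers are in electronic energy in the gas phase.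

Now the same functional is paired with a new basis set. On the same geometries the calculation comes to a barrier of 19.0 kcal/mol at ωB97X-D/def2-TZVP//B3LYP-D3(BJ)/def2-SVP in the gas phase, in electronic energy, above the separated molecules. For the whole step it comes to a reaction energy of -28.1 kcal/mol at ωB97X-D/def2-TZVP//B3LYP-D3(BJ)/def2-SVP in the gas phase, in electronic energy, between the separate, relaxed molecules of the two sides. Against the geometry's own level, from B3LYP-D3(BJ)/def2-SVP to ωB97X-D/def2-TZVP//B3LYP-D3(BJ)/def2-SVP the barrier, counted from the separated molecules, rises by 7.8 kcal/mol; both barriers are in electronic energy in the gas phase.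

The remaining level keeps that new basis set and takes another functional. On those geometries the calculation arrives at a barrier of 17.9 kcal/mol at M06-2X/def2-TZVP//B3LYP-D3(BJ)/def2-SVP in the gas phase, in electronic energy, above the separated molecules. The step as a whole carries a reaction energy of -30.3 kcal/mol at M06-2X/def2-TZVP//B3LYP-D3(BJ)/def2-SVP in the gas phase, in electronic energy, between the separate, relaxed molecules of the two sides. Once more against the geometry's own level, from B3LYP-D3(BJ)/def2-SVP to M06-2X/def2-TZVP//B3LYP-D3(BJ)/def2-SVP the barrier, counted from the separated molecules, rises by 6.7 kcal/mol; both barriers are in electronic energy in the gas phase.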